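Bonds to make and break in `C/[N:2]=[C:7](\C)[O:8][c:1]1ccc(-c2ncco2)cc1>>C[N:2]([C:7](C)=[O:8])[c:1]1ccc(-c2ncco2)cc1`: C1-N2 has to form and C1-O8 has to break. The step drawn here, read from left to right, is a Chapman rearrangement.

Start with the reactant, an aryl imidate. O8 links two carbons: C1, a carbon of the benzene ring, and C7, the imidate carbon. C7 carries a methyl group and a double bond to N2. N2 carries a second methyl group and has no bond to the ring. C1 has its two ring neighbours and O8, and nothing else. Across the benzene ring from C1, in the para position, sits an oxazole, a five-membered ring with one nitrogen and one oxygen, joined to the benzene ring through the carbon between those two heteroatoms. None of the four changing bonds touches the oxazole or either methyl group: all four lie among C1, N2, C7 and O8. C1-O8 breaks and C1-N2 forms, so the aryl group passes from oxygen to nitrogen. O8-C7 rises to a double bond. C7-N2 drops to a single bond. This is one molecule rearranging: nothing joins and nothing leaves, and reactant and product are isomers, both uncharged as drawn. The product is a tertiary amide: N2 now bears the aryl ring, its methyl group and C7, and O8 is a carbonyl oxygen on C7.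

The geometries come from B3LYP-D3(BJ)/def2-SVP; the barriers, electronic energies in the gas phase, count from the reactant at its lowest located minimum. -0.3 kcal/mol: by so much this step's barrier moves from B3LYP-D3(BJ)/def2-SVP, 38.7 kcal/mol, to B3LYP-D3(BJ)/def2-TZVP, 38.4 kcal/mol. In its class, 117 steps computed alike, the same change comes to -0.5 kcal/mol in the median and to between -1.8 kcal/mol and +0.1 kcal/mol in eight of ten: this step lies inside that span. The class's median move, -0.5 kcal/mol, is small: what counts on a next step of this class computed alike is the allowance: the barrier at B3LYP-D3(BJ)/def2-SVP with the median added came within 1.3 kcal/mol of the barrier at B3LYP-D3(BJ)/def2-TZVP in eight of ten or more of these steps. For this step too the sum came within the allowance: 38.2 kcal/mol, 0.2 kcal/mol from its barrier at B3LYP-D3(BJ)/def2-TZVP; without the median added the miss is 0.3 kcal/mol; this step is itself among the 117 steps counted.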